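Notes on this one, straight from the drawing: `C[C@H:6]1[CH:1]=[C:5](C=O)[CH2:3][S:8]1(=O)=O>>C/[CH:6]=[CH:1]\[C:5](C=O)=[CH2:3].O=[S:8]=O`. C6 is a stereocentre carrying a methyl group and one hydrogen, and its ring neighbours are S8 and C1. C1 is a double-bond carbon with one hydrogen. C5, the other double-bond carbon, carries a formyl group. C3 is a methylene carbon sitting between C5 and S8. S8 carries two oxo groups and holds both of the saturated ring carbons.

The reactant is a five-membered ring of four carbons and one sulfur, with one carbon-carbon double bond in it and an aldehyde on the ring.

Two bonds break, C6-S8 and C3-S8, and S8 leaves with its two oxygens as sulfur dioxide. In the same step C6-C1 rises to a double bond, C5-C3 rises to a double bond, and C1-C5 drops to a single bond. The ring is gone, and what remains is an open-chain diene: C6 is now a double-bond carbon and no longer a stereocentre, and C3 is now a methylene end.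

A card (the numbers of one class's reactions, counted together) of this reaction's class rests on 35 reactions that we have computed ourselves; each is, as drawn, a cheletropic loss of sulfur dioxide from a 3-sulfolene to a diene; they all start from a 3-sulfolene with a methyl group on a saturated ring carbon and a group on a double-bond carbon; for each the path counted is the one that forms the new stereogenic double bond in the (Z) form. From member to member of the card the group on the double-bond carbon farther from the methyl group changes; as drawn they differ in nothing else. At ωB97M-V/def2-TZVP//B3LYP-D3(BJ)/def2-SVP in the gas phase, all energies are electronic; a barrier counts from the minimum at the reactant end of the path. The card's barriers: median 37.7 kcal/mol; eight in ten from 36.5 kcal/mol to 39.0 kcal/mol. Tried on its own members, each left out in turn, the median of the others misses the calculated barrier by 0.9 kcal/mol on the mean; 94% of these estimates lie within two kcal/mol. The other members' median gives this reaction 37.7 kcal/mol. Computed, this reaction's barrier comes to 37.8 kcal/mol. Held against the range that eight in ten of the card's barriers fill, this barrier lies inside it. By 0.1 kcal/mol the estimate is too low: a miss smaller than the card's mean error, 0.9 kcal/mol. Of the two breaking bonds the card counts, in each reaction, the shorter and the longer; at the saddle point, for the shorter breaking bond (C3-S8 here) the card's middle eight tenths run from 2.16 Å to 2.30 Å, the card's estimate is 2.24 Å, the calculated length 2.30 Å; for the longer breaking bond (C6-S8 here) the card's middle eight tenths run from 2.42 Å to 2.52 Å, the card's estimate is 2.47 Å, the calculated length 2.46 Å.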